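For the step `[H]/N=C\[N@H+:3]([O-:5])[CH3:7]>>[H]/N=C\[NH:3][O:5][CH3:7]`, what does the barrier come to in two kinds of calculation on one set of geometries, where does this step stand among the steps of its class, and what allowance does that leave for a next step of the class? The steps of one class all share one pattern of changing bonds between the same elements; in this step a carbon-oxygen bond forms and a carbon-nitrogen bond breaks; the members are steps that start from one molecule, taken from a public data set and computed anew. The sorting looks at the changing bonds and at which of them share an atom, at nothing beyond in the molecule; the members hold up to 10 non-hydrogen atoms.

The reacting atoms stand in one small open-chain molecule. N3 carries four different groups as drawn: a hydrogen, the methyl carbon C7, the oxygen O5, and a methine carbon that is double-bonded to a terminal imine nitrogen with its own hydrogen. That makes N3 a stereocentre in the drawing. N3 bears the formal positive charge of the reactant, and O5, bonded to N3 alone, bears the formal negative charge. C7 has three hydrogens and is bonded to N3 alone, so O5 and C7 are one atom apart. C7-N3 breaks and C7-O5 forms, which passes the methyl group from N3 to O5. In the product, the new bond C7-O5 gives O5 the methyl group as its second partner, N3 is left with three groups, and both atoms are neutral.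

Barriers from the minimum at the reactant end of the path, in electronic energy, in the gas phase, on geometries optimised at B3LYP-D3(BJ)/def2-SVP. From B3LYP-D3(BJ)/def2-SVP to ωB97M-V/def2-TZVP this step's barrier goes from 54.8 kcal/mol to 57.6 kcal/mol: by +2.8 kcal/mol. Over 145 steps of the class, computed alike, that change has a median of +0.6 kcal/mol; its middle eight tenths run from -2.4 kcal/mol to +2.8 kcal/mol: this step lies at the upper edge of that span. The class's median move, +0.6 kcal/mol, is smaller than the allowance, so it is the allowance that counts; take the barrier at B3LYP-D3(BJ)/def2-SVP of a next step computed alike and add the median of its class; the barrier at ωB97M-V/def2-TZVP should lie within 3.0 kcal/mol of that: it held in eight of ten or more of these steps. This step's own barriers, 54.8 kcal/mol at B3LYP-D3(BJ)/def2-SVP and 57.6 kcal/mol at ωB97M-V/def2-TZVP, differ by 2.8 kcal/mol; with the median added the sum reads 55.4 kcal/mol and misses by 2.2 kcal/mol: within the allowance. This step is itself among the 145 steps counted.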